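`CC[C:9]#[N+:2][CH2-:4].C[C:3]#[C:5]c1cccc(C#N)c1`

C9 carries an ethyl group and is joined by a triple bond to N2, and the other neighbour of N2 is C4, a methylene end. The formal charges sit on adjacent atoms, positive on N2 and negative on C4. In the other molecule a triple bond joins C3 and C5. C3 carries a methyl group, and C5 carries a benzene ring with a cyano group in the meta position, so the aryl ring stands directly on a reacting atom, while the cyano group is bonded to the ring and to neither alkyne carbon. The step as drawn joins these two molecules: `CC[C:9]#[N+:2][CH2-:4].C[C:3]#[C:5]c1cccc(C#N)c1>>CC[C:9]1=[N:2][CH2:4][C:5](c2cccc(C#N)c2)=[C:3]1C`. As drawn, from left to right, this step is a 1,3-dipolar cycloaddition of a nitrile ylide to an alkyne.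

Two bonds form, C9-C3 and C4-C5. Each ties a carbon of the alkyne to a carbon of the other molecule: C3 with its methyl group meets C9 with its ethyl group, and C5 with its aryl ring meets the methylene end C4. C3-C5 is drawn triple on the left and double on the right. In the drawn product, C4 is bonded to N2 and C5, and N2 is joined to C9 by a double bond. The ethyl group stays on C9, the methyl group on C3 and the aryl ring on C5. The drawn product holds a five-membered ring.

The drawings carry no energies, and the path has to supply them. For what comes, unless something else is named, barriers are counted from the complex of the two partners and given in electronic energy, in the gas phase, at B3LYP-D3(BJ)/def2-SVP. Bond orders are Wiberg bond orders in the IAO basis and charges are IAO charges.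

The atoms to look at are C9 with C3 and C4 with C5, the two pairs that must bond. 25% into the stretch of the path in which the bonds change, the electronic energy at B3LYP-D3(BJ)/def2-SVP in the gas phase stands at 12.0 kcal/mol above the complex of the two partners; C9-C3 is 2.39 Å long (bond order 0.20), C4-C5 is 2.69 Å long (0.12). Where does the transition state lie? The transition state is reached at 29% of the stretch of the path in which the bonds change. How high does that point stand? The calculation gives a 12.2 kcal/mol barrier at B3LYP-D3(BJ)/def2-SVP in the gas phase, in electronic energy, above the complex of the two partners, beside a 14.0 kcal/mol barrier at ωB97M-V/def2-TZVP//B3LYP-D3(BJ)/def2-SVP in the gas phase, in electronic energy, above the complex of the two partners. And how far have the forming bonds come there in bond order? At the transition state the two forming bonds stand, on average, at 19% of their change in bond order; under 40% counts as early and over 60% as late, so it is early; the per cent of the stretch measures something else, the place on the way. Along the path the bonds change in one stage.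

Beyond the transition state, the atoms to look at are again C9 with C3 and C4 with C5. 49% into the stretch of the path in which the bonds change, the electronic energy at B3LYP-D3(BJ)/def2-SVP in the gas phase stands at 6.9 kcal/mol above the complex of the two partners; C9-C3 is 2.11 Å long (bond order 0.50), C4-C5 is 2.36 Å long (0.37). The path goes on beyond the point at 49% of that stretch: the energy there is still 90.5 kcal/mol above the minimum at the product end of the path. For the step, the calculation finds a -83.6 kcal/mol reaction energy at B3LYP-D3(BJ)/def2-SVP in the gas phase, in electronic energy, between the minima at the two ends of the path.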